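`C1C[N+:5]([O-:2])=[CH:3]C1.C/[N:4]=[CH:6]/CC(F)(F)F`

How far does the barrier of this step differ from one level of theory to another?

Begin with the ring of five reacting atoms at the saddle point, where the bonds change: O2, N5 and C3 come from one molecule, N4 and C6 from the other. The reaction as drawn is `C1C[N+:5]([O-:2])=[CH:3]C1.C/[N:4]=[CH:6]/CC(F)(F)F>>C[N:4]1[C@@H:3]2CCC[N:5]2[O:2][C@H:6]1CC(F)(F)F`. As drawn, from left to right, this step is a 1,3-dipolar cycloaddition of a nitrone to an imine. In the nitrone, N5 carries a formal positive charge, O2 a formal negative charge, and C3 is doubly bonded to N5. In the imine, N4 bears a methyl group and is doubly bonded to C6, and C6 bears a methylene end that carries the trifluoromethyl group. Two new bonds are needed, C3-N4 and O2-C6. C3-N5 drops to a single bond, and N4-C6 drops to a single bond. The saddle point is the endo one: the methyl group on N4 points to the side of N5.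

The saddle point and the minima on both sides were optimised at B3LYP-D3(BJ)/def2-SVP, and every other level is a single point on those geometries. What does each change of level do to the barrier, and what height does each level give?

One convention for all that comes: energies are given in electronic energy at B3LYP-D3(BJ)/def2-SVP in the gas phase and a barrier is counted from the separated molecules, unless something else is named.

Begin with the dispersion term of the geometry's own level. At B3LYP-D3(BJ)/def2-SVP, in electronic energy, the D3(BJ) dispersion term lowers the barrier, counted from the separated molecules, by 8.9 kcal/mol. Now take a level with a different functional and a different basis set. In electronic energy in the gas phase, the change from B3LYP-D3(BJ)/def2-SVP to M06-2X/def2-TZVP//B3LYP-D3(BJ)/def2-SVP raises the barrier, counted from the separated molecules, by 4.4 kcal/mol. The next level has a third functional and keeps the basis set of the geometry's level. In electronic energy in the gas phase, the change from B3LYP-D3(BJ)/def2-SVP to PBE0-D3(BJ)/def2-SVP//B3LYP-D3(BJ)/def2-SVP lowers the barrier, counted from the separated molecules, by 1.6 kcal/mol. The last level keeps that third functional and changes the basis set. In electronic energy in the gas phase, the change from B3LYP-D3(BJ)/def2-SVP to PBE0-D3(BJ)/def2-TZVP//B3LYP-D3(BJ)/def2-SVP raises the barrier, counted from the separated molecules, by 2.9 kcal/mol.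

With the shifts in hand, turn to the barriers themselves, in the same order. The starting point is a barrier that comes to 5.1 kcal/mol in electronic energy above the separated molecules at B3LYP-D3(BJ)/def2-SVP in the gas phase. The entry for the dispersion term is a barrier that comes to 14.0 kcal/mol in electronic energy above the separated molecules at B3LYP/def2-SVP//B3LYP-D3(BJ)/def2-SVP in the gas phase. Then comes a barrier that comes to 9.5 kcal/mol in electronic energy above the separated molecules at M06-2X/def2-TZVP//B3LYP-D3(BJ)/def2-SVP in the gas phase. The third functional brings a barrier that comes to 3.5 kcal/mol in electronic energy above the separated molecules at PBE0-D3(BJ)/def2-SVP//B3LYP-D3(BJ)/def2-SVP in the gas phase. The last entry is a barrier that comes to 8.0 kcal/mol in electronic energy above the separated molecules at PBE0-D3(BJ)/def2-TZVP//B3LYP-D3(BJ)/def2-SVP in the gas phase.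

Now the two ends of the step, with the product's new ring closed, taken in the same order of levels. The calculation starts here from a reaction energy that comes to -22.0 kcal/mol in electronic energy between the separate, relaxed molecules of the two sides at B3LYP-D3(BJ)/def2-SVP in the gas phase. Beside it stands a reaction energy that comes to -13.5 kcal/mol in electronic energy between the separate, relaxed molecules of the two sides at B3LYP/def2-SVP//B3LYP-D3(BJ)/def2-SVP in the gas phase. Then comes a reaction energy that comes to -25.0 kcal/mol in electronic energy between the separate, relaxed molecules of the two sides at M06-2X/def2-TZVP//B3LYP-D3(BJ)/def2-SVP in the gas phase. The next entry is a reaction energy that comes to -28.7 kcal/mol in electronic energy between the separate, relaxed molecules of the two sides at PBE0-D3(BJ)/def2-SVP//B3LYP-D3(BJ)/def2-SVP in the gas phase. The list closes with a reaction energy that comes to -22.3 kcal/mol in electronic energy between the separate, relaxed molecules of the two sides at PBE0-D3(BJ)/def2-TZVP//B3LYP-D3(BJ)/def2-SVP in the gas phase.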